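Note to self, start with the bonds in `C[C-:9]([CH:1]=[CH2:6])[N+:4](CC#N)=[CH2:2]>>C[C:9]1=[CH:1][CH2:6][CH2:2][N:4]1CC#N`. C2-C6 is the new bond, and no bond breaks as drawn. C1-C6 drops to a single bond, N4-C2 drops to a single bond, and C9-C1 rises to a double bond. As drawn, N4 carries the plus charge and C9 the minus charge, and neither carries a charge in the product. The methyl group on C9 and the arm with the cyano group on N4 stay as they are. The product holds a five-membered ring.

As drawn, from left to right, this step is a 1,5-electrocyclisation of a C-vinyl azomethine ylide.

What is open: how high is the barrier, what happens to that number when the kind of energy changes, and from where is it counted? For the convention, here the level is ωB97M-V/def2-TZVP//B3LYP-D3(BJ)/def2-SVP in the gas phase, energies are told in electronic energy and a barrier is measured from the reactant at its lowest located minimum, save where something else is named. Closing the ring costs a barrier that comes to 7.5 kcal/mol in electronic energy above the reactant at its lowest located minimum at ωB97M-V/def2-TZVP//B3LYP-D3(BJ)/def2-SVP in the gas phase.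

Now the kinds of energy, one at a time, starting from that bare electronic number. Zero-point energy is the next thing to add. The saddle point then stands at a barrier that comes to 7.4 kcal/mol in electronic energy with zero-point energy above the reactant at its lowest located minimum at ωB97M-V/def2-TZVP//B3LYP-D3(BJ)/def2-SVP in the gas phase. Next, the step carries a barrier that comes to 6.8 kcal/mol in enthalpy above the reactant at its lowest located minimum at ωB97M-V/def2-TZVP//B3LYP-D3(BJ)/def2-SVP in the gas phase. My notes then have a barrier that comes to 8.4 kcal/mol in free energy (harmonic, 1 atm) above the reactant at its lowest located minimum at ωB97M-V/def2-TZVP//B3LYP-D3(BJ)/def2-SVP in the gas phase. The low modes can be handled another way. That version of the climb is a barrier that comes to 8.0 kcal/mol in free energy (low modes after Grimme, 1 atm) above the reactant at its lowest located minimum at ωB97M-V/def2-TZVP//B3LYP-D3(BJ)/def2-SVP in the gas phase.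

The standard state is the last thing to vary. The standard state of a free energy is the reference condition, a fixed pressure for a gas or a fixed concentration for a dissolved species, at which that free energy is quoted. Switching it, I write down a barrier that comes to 8.4 kcal/mol in free energy (harmonic, 1 M) above the reactant at its lowest located minimum at ωB97M-V/def2-TZVP//B3LYP-D3(BJ)/def2-SVP in the gas phase. Its partner is a barrier that comes to 8.0 kcal/mol in free energy (low modes after Grimme, 1 M) above the reactant at its lowest located minimum at ωB97M-V/def2-TZVP//B3LYP-D3(BJ)/def2-SVP in the gas phase.

Where does the count start? One molecule reacts here, so there are no partners to separate and no complex to start from. The reactant end of the path is a minimum of its own, though. Counted from there, the calculation has a barrier that comes to 4.8 kcal/mol in electronic energy above the minimum at the reactant end of the path at ωB97M-V/def2-TZVP//B3LYP-D3(BJ)/def2-SVP in the gas phase.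

Where does the step lead? It leads to the ring of `CC1=CCCN1CC#N`. The geometry level finds a reaction energy of -48.4 kcal/mol in electronic energy between the minima at the two ends of the path at B3LYP-D3(BJ)/def2-SVP in the gas phase. The step has a reaction energy of -56.4 kcal/mol in electronic energy between the minima at the two ends of the path at ωB97M-V/def2-TZVP//B3LYP-D3(BJ)/def2-SVP in the gas phase.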